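`C/[C:5](c1cccc(C(F)(F)F)c1)=[S+:1]\[O-:2].FC(F)(F)[C:9]#[CH:6]`

Between which of the labelled atoms C5, S1, O2, C6 and C9 are bonds made and broken in `C/[C:5](c1cccc(C(F)(F)F)c1)=[S+:1]\[O-:2].FC(F)(F)[C:9]#[CH:6]>>C[C@@:5]1(c2cccc(C(F)(F)F)c2)[S:1][O:2][CH:6]=[C:9]1C(F)(F)F`?

The step drawn here, read from left to right, is a 1,3-dipolar cycloaddition of a sulfine (a thiocarbonyl oxide) to an alkyne.

Two bonds form, C5-C9 and O2-C6. No bond breaks outright.

What does the sulfine bring to the step? Its reacting unit is the chain of C5, S1 and O2. C5 is joined to S1 by a double bond. S1 carries a formal positive charge, and O2, bound to S1 alone, carries a formal negative charge. Beyond S1, C5 bears a methyl group and a phenyl ring, and that ring has a trifluoromethyl group meta to its link to C5. C5 carries no hydrogen.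

What does the alkyne bring? C9 and C6 share a triple bond. C6 is the terminal carbon and bears one hydrogen, and C9 bears a trifluoromethyl group.

Which end meets which? C5, the carbon end of the sulfine, joins C9, the alkyne carbon with the trifluoromethyl group. O2, the oxygen end, joins C6, the alkyne carbon with the hydrogen. At the saddle point the reacting atoms form a ring of five atoms.

What is new in the product? C5-S1 drops to a single bond, and C9-C6, triple in the alkyne, is a double bond in the product. The product holds a five-membered ring of C5, S1, O2, C6 and C9. C5 now has four different neighbours, drawn in one configuration, and C6 bears O2 and its hydrogen. The formal charges on S1 and O2 are gone.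

Geometries from B3LYP-D3(BJ)/def2-SVP; on them electronic energies in the gas phase, barriers from the separated molecules. Between B3LYP/def2-SVP and B3LYP-D3(BJ)/def2-SVP this step's barrier moves by -9.5 kcal/mol: from 16.3 kcal/mol to 6.8 kcal/mol. The 511 steps of its class computed alike show -8.9 kcal/mol in the median for that change, eight of ten between -10.6 kcal/mol and -6.8 kcal/mol: this step lies inside that span. Add the class's median to a barrier at B3LYP/def2-SVP: in eight of ten or more of these steps the sum lay within 2.1 kcal/mol of the barrier at B3LYP-D3(BJ)/def2-SVP; on a next step of the class allow for as much. For this step the sum is 7.4 kcal/mol and the barrier at B3LYP-D3(BJ)/def2-SVP 6.8 kcal/mol: 0.6 kcal/mol apart, within the allowance. The def2-SVP basis is too small for the bonds of oxidised sulfur. This step's barrier is better taken from ωB97M-V/def2-TZVP, which on the same geometries gives 17.3 kcal/mol.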